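The forecaster had before it the two drawn reactants, the drawn product and the list of bonds that change; it had no geometry, no energy and no bond order from any calculation. What can be read from the drawings is the following. The reaction is `C/[N:4]=[NH+:2]\[C-:3](C)C.[CH4:7]>>C[NH:4][NH:2][C:3](C)(C)[CH3:7]`, and partner A is `C/[N:4]=[NH+:2]\[C-:3](C)C`, which bears N2, C3 and N4, and partner B is `[CH4:7]`, which bears H7 and C7. In partner A a chain of three atoms runs from N4 through N2 to C3. N4 bears a methyl group, N2 bears a hydrogen and the formal positive charge, and C3 bears two methyl groups and the formal negative charge. Partner B offers a single kind of bond. C7-H7 breaks, N4-H7 forms and C3-C7 forms, and the product `C[NH:4][NH:2][C:3](C)(C)[CH3:7]` is drawn with no formal charges and with four substituents and no valence left open at C3.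

From these drawings the forecaster reasoned that the hydrogen would be pulled toward N4 while the carbon-carbon contact would still be long. It expected the transfer of H7 to stand near its midpoint at the saddle point. The forecaster argued that the two methyl groups on C3 should keep C7 at a greater distance than a forming carbon-carbon bond would otherwise show. On the position of the transition state, the forecaster judged that a release of energy over the whole step should pull it one way, and that the need to split an unactivated bond of partner B should pull it the other way. It concluded that the saddle point would lie about midway. For the barrier, the forecaster thought that the lack of any polarisation in partner B should make the insertion costly, and that the delocalised charge at C3 would add to that cost.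

The optimised saddle point can now be taken bond by bond, beginning with the carbon-carbon contact. The structure has a C3-C7 distance of 2.61 Å at the transition state, against a C3-C7 distance of 1.54 Å at the product end of the path. The blind forecast of 2.25 Å for C3-C7 at the transition state is 0.36 Å shorter than the calculated value. The bond to nitrogen comes next: the hydrogen in flight stands at an N4-H7 distance of 1.24 Å, and its old bond shows a C7-H7 distance of 1.48 Å. For the nitrogen end, the forecast of 1.40 Å for N4-H7 is 0.16 Å longer than the calculated value. The mode that carries the system over the saddle has a single imaginary frequency of 1157i cm-1. Within that mode, C7-H7 makes up 53% of the stretching of the three forming and breaking bonds in the imaginary mode, N4-H7 makes up 46% of the stretching of the three forming and breaking bonds in the imaginary mode, and C3-C7 makes up 1% of the stretching of the three forming and breaking bonds in the imaginary mode.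

Distances say where the atoms are; how much bonding has been exchanged is a separate question and needs a convention: bond orders are Wiberg bond orders in the IAO basis and charges are IAO charges, at B3LYP-D3(BJ)/def2-SVP. By that count, N4-H7 has covered 56% of the way to its product bond order at the transition state and C7-H7 has covered 55% of the way to its product bond order. For the remaining bond, C3-C7 has covered 29% of the way to its product bond order. On average the three forming and breaking bonds stand at 47% of their change in bond order. On where the saddle point lies along the path, the blind forecast that the transition state would be central holds: the transition state is central.

The energy is the remaining item, and its convention has to be fixed as well: unless something else is named, an energy here is an electronic energy at ωB97M-V/def2-TZVP on geometries from B3LYP-D3(BJ)/def2-SVP in the gas phase, and a barrier is counted from the separated molecules. A decomposition is available at the level of the geometry. The 30.4 kcal/mol of electronic energy to distort partner A, the 36.1 kcal/mol of electronic energy to distort partner B and the electronic interaction energy of -29.0 kcal/mol between them add up to the barrier of 37.5 kcal/mol in electronic energy above the separated molecules at B3LYP-D3(BJ)/def2-SVP in the gas phase. The single-point refinement on the same geometry yields a barrier in electronic energy above the separated molecules at ωB97M-V/def2-TZVP//B3LYP-D3(BJ)/def2-SVP in the gas phase that comes to 38.7 kcal/mol. The blind forecast of 38.0 kcal/mol for the barrier in electronic energy above the separated molecules at ωB97M-V/def2-TZVP//B3LYP-D3(BJ)/def2-SVP in the gas phase lies 0.7 kcal/mol under the calculated value and counts as a hit.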